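`[H]/N=C(\C)[C:4](=O)[C:5](=[O:3])[NH:7]O`

Which bonds have to be made and broken, among N7-C4, C5-C4, N7-C5 and C5-O3, in the step `[H]/N=C(\C)[C:4](=O)[C:5](=[O:3])[NH:7]O>>[O+:3]#[C-:5].[H]/N=C(\C)[C:4](=O)[NH:7]O`? In this step, as in every member of its class, a carbon-nitrogen bond forms, a carbon-carbon bond breaks, a carbon-nitrogen bond breaks and a carbon-oxygen double bond becomes a triple bond; the members are steps that start from one molecule, all from a public data set and recomputed here. For the class it counts which bonds change and which of them share an atom, nothing else in the molecule; no member has more than 10 non-hydrogen atoms.

The reactant `[H]/N=C(\C)[C:4](=O)[C:5](=[O:3])[NH:7]O` is an open chain. At one end stands an imine carbon that carries a methyl group and a nitrogen with one hydrogen. That imine carbon is bonded to C4, a ketone carbon with its own doubly bonded oxygen. C4 is bonded to C5, the carbon of an amide group: C5 has a double bond to O3 and a single bond to N7. N7 carries one hydrogen and a hydroxy group. C4 and C5 are neighbouring carbonyl carbons, and N7 stands one bond from C5 and two bonds from C4. The answer to the question is this: N7-C4 forms, C5-C4 breaks, N7-C5 breaks, and C5-O3 becomes a triple bond. At the saddle point, three of the four labelled atoms, C4, C5 and N7, form a ring, and O3 lies outside it. One molecule gives two products. C5 and O3 make up `[C-:5]#[O+:3]`, carbon monoxide, with a formal negative charge on C5 and a formal positive charge on O3. In `[H]/N=C(\C)[C:4](=O)[NH:7]O` the new bond is N7-C4: C4 now bears N7 where it bore C5.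

Both barriers count from the minimum at the reactant end of the path, at B3LYP-D3(BJ)/def2-SVP, with geometries and harmonic frequencies of that level, as an ideal gas at 298.15 K and 1 atm; in this class one molecule passes through the saddle point. A free energy of activation holds more than the electronic barrier: the changes in zero-point energy and thermal enthalpy, and the entropy change times minus the temperature. This step has an electronic barrier of 60.7 kcal/mol; in free energy it stands at 59.5 kcal/mol: a correction of -1.2 kcal/mol. Over 61 counted steps of the class: a median correction of -2.4 kcal/mol, -3.4 kcal/mol to -1.4 kcal/mol for four in five; this step's correction lies over that range. A margin of 1.0 kcal/mol around the electronic barrier less 2.4 kcal/mol took in at least four in five of these steps: keep it for a further step. On this step the rule predicts 58.3 kcal/mol, the calculation finds 59.5 kcal/mol, 1.2 kcal/mol away, outside the margin.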